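Which bonds have to be made and broken, and between which labelled atoms, in `C[C@@H:2]1[CH:4]=[C:3](c2ccccn2)[CH2:7][C:9](=O)[O:5]1>>C/[CH:2]=[CH:4]\[C:3](c1ccccn1)=[CH2:7].O=[C:9]=[O:5]`?

As drawn, from left to right, this step is a retro-hetero-Diels-Alder loss of carbon dioxide from a 3,6-dihydro-2-pyranone to a diene.

Two bonds break, C7-C9 and C2-O5, and the other changes lie in bonds that are already there. C7-C3 rises to a double bond, C4-C2 rises to a double bond, O5-C9 rises to a double bond, and C3-C4 drops to a single bond.

The reactant is a six-membered ring of C2, C4, C3, C7, C9 and O5, closed through an ester link: C9 is a carbonyl carbon bonded to O5 and C7. C2 is the one stereocentre of the ring and bears a methyl group and a hydrogen besides its ring bonds to O5 and C4. C4 bears a hydrogen and is doubly bonded to C3. C3 carries a pyridine ring, joined through the carbon next to the ring nitrogen, and that ring is drawn unchanged on both sides of the arrow. C7 is a methylene carbon lying between C3 and C9. C9 bears the carbonyl oxygen, which stays on it. No hydrogen changes its carbon: C2 and C4 keep one each, and C7 keeps two.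

Two molecules stand on the right. One is carbon dioxide, `O=[C:9]=[O:5]`, built from C9, O5 and the carbonyl oxygen. The other is the open-chain diene `[CH2:7]=[C:3](/[CH:4]=[CH:2]\C)c1ccccn1`, with its new double bonds at C7-C3 and C4-C2: C7 is now a methylene end, C3 bears the pyridine ring, and C2 bears the methyl group, drawn cis to C3 across C4-C2.

Gas phase, electronic energies, barriers from the reactant at its lowest located minimum; the geometries come from B3LYP-D3(BJ)/def2-SVP.

The barrier of this step: 43.6 kcal/mol at B3LYP/def2-SVP; 42.0 kcal/mol at B3LYP-D3(BJ)/def2-SVP; the move, -1.6 kcal/mol.

Of its class 476 steps are computed alike: for them that move has a median of -1.0 kcal/mol, and eight of ten lie between -1.7 kcal/mol and -0.1 kcal/mol: this step lies inside that span.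

In eight of ten or more of these steps the class's median, added to the barrier at B3LYP/def2-SVP, gave the barrier at B3LYP-D3(BJ)/def2-SVP to within 0.9 kcal/mol: on a next step of the class computed alike allow for that much.

On this step itself 43.6 kcal/mol with the median added gives 42.6 kcal/mol, 0.6 kcal/mol from the 42.0 kcal/mol at B3LYP-D3(BJ)/def2-SVP: within that allowance.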